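Take nothing on trust. At the reactant end of the path stand two partners, and the drawing is all there is to go on: `CC(=O)[N-:3][N+:2](C)=[CH2:4].C/[CH:9]=[CH:7]\CC#N>>CC(=O)[N:3]1[N:2](C)[CH2:4][C@@H:7](CC#N)[C@H:9]1C`

The step drawn here, read from left to right, is a 1,3-dipolar cycloaddition of an azomethine imine to an alkene.

Check `CC(=O)[N-:3][N+:2](C)=[CH2:4]` atom by atom. N3 carries the negative formal charge and an acetyl group. N2 carries the positive formal charge and a methyl group, and it is joined to N3 by a single bond and to C4 by a double bond. C4 is a methylene end. Now `C/[CH:9]=[CH:7]\CC#N`. C7 and C9 share the double bond; C9 bears a methyl group, C7 bears a cyanomethyl group, and the two groups stand cis across that bond.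

Compare the other side of the arrow, `CC(=O)[N:3]1[N:2](C)[CH2:4][C@@H:7](CC#N)[C@H:9]1C`. There C4 is bonded to C7, and N3 is bonded to C9. Two bonds form, C4-C7 and N3-C9. C4-N2 drops to a single bond, and C7-C9 drops to a single bond. The acetyl group stays on N3, the methyl group stays on N2, the cyanomethyl group stays on C7, and the other methyl group stays on C9. That drawn molecule holds a five-membered ring. The transition state of this calculation has the endo shape.

So far this is bookkeeping from the drawing. Numbers come next, and their terms must be plain. Here the level is B3LYP-D3(BJ)/def2-SVP in the gas phase, energies are told in electronic energy and a barrier is measured from the complex of the two partners, save where something else is named. By bond order is meant the Wiberg bond order in the IAO basis, by charge the IAO charge.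

What separates C4 from C7, and N3 from C9, at the start of the stretch? 1% of the way along the stretch of the path in which the bonds change, the electronic energy at B3LYP-D3(BJ)/def2-SVP in the gas phase lies 4.8 kcal/mol above the complex of the two partners; C4-C7 measures 2.80 Å (bond order 0.06), N3-C9 measures 2.64 Å (0.06).

With those four atoms in view, C4, C7, N3 and C9, where does the transition state lie? The transition state is reached at 43% of the stretch of the path in which the bonds change.

How far have C4-C7 and N3-C9 come at that transition state? Early or late is judged here by the bond orders: on average the two forming bonds have come 33% of their way at the transition state (early under 40%, late over 60%), which makes it early; the place on the way, in per cent of the stretch, is a second measure. The path has a single stage.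

And what does it cost to bring C4 to C7 and N3 to C9 at that transition state? The calculation gives a barrier of 12.0 kcal/mol at B3LYP-D3(BJ)/def2-SVP in the gas phase, in electronic energy, above the complex of the two partners, set beside a barrier of 16.4 kcal/mol at ωB97M-V/def2-TZVP//B3LYP-D3(BJ)/def2-SVP in the gas phase, in electronic energy, above the complex of the two partners.

Where do C4-C7 and N3-C9 stand further along the stretch? 77% of the way along the stretch of the path in which the bonds change, the electronic energy at B3LYP-D3(BJ)/def2-SVP in the gas phase lies 5.5 kcal/mol below the complex of the two partners; C4-C7 measures 1.69 Å (bond order 0.87), N3-C9 measures 1.96 Å (0.67). The path goes on beyond the point at 77% of that stretch: the energy there is still 29.5 kcal/mol above the minimum at the product end of the path. The step as a whole comes out with a -35.0 kcal/mol reaction energy at B3LYP-D3(BJ)/def2-SVP in the gas phase, in electronic energy, between the minima at the two ends of the path.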